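Which bonds have to be made and which have to be broken, between which labelled atoms, can be read from the drawn reaction: `C[N+:6](=[CH2:1])[N-:3]C(=O)C(F)(F)F.Fc1c(F)c(F)c([C:9]#[CH:5])c(F)c1F>>C[N:6]1[CH2:1][C:9](c2c(F)c(F)c(F)c(F)c2F)=[CH:5][N:3]1C(=O)C(F)(F)F`. The step drawn here, read from left to right, is a 1,3-dipolar cycloaddition of an azomethine imine to an alkyne.

Two bonds form, C1-C9 and N3-C5. Neither has a counterpart among bonds that are gone: no atom bonded to a partner on the left stands apart from it on the right. C1-N6 drops to a single bond, and C9-C5, drawn triple on the left, drops to a double bond. The left side holds two molecules. One is the azomethine imine, an open chain in which the methylene carbon C1 is doubly bonded to N6, and N6 is singly bonded to N3. N6 carries a formal positive charge and a methyl group; N3 carries a formal negative charge. The other is a terminal alkyne, with C5 at the open end and C9 joined to a benzene ring that has fluorine on each of its five remaining carbons. At the atoms that take up the new bonds, the drawing places two hydrogens on C1, one hydrogen on C5, that fluorinated ring on C9, and a trifluoroacetyl group on N3. The right side holds one molecule, with no formal charges. Its five-membered ring runs from N6 through C1, C9, C5 and N3 back to N6. C1 now has four single bonds, and C9 and C5 each have three neighbours.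

Electronic energies in the gas phase are used throughout; reaction energies are differences between the separate, relaxed molecules of the two sides; the two levels differ in how the energy is computed, not in the structures: the geometries are those of B3LYP-D3(BJ)/def2-SVP. The reaction energy of this step is -63.6 kcal/mol at B3LYP-D3(BJ)/def2-SVP, -53.9 kcal/mol at B3LYP-D3(BJ)/def2-TZVP; that is a shift of +9.7 kcal/mol. In this class, with 448 steps counted, the same change of level shifts the reaction energy by +9.2 kcal/mol in the median, by +8.2 kcal/mol to +10.2 kcal/mol in eight of ten; this step is not among those counted; it lies inside that span. For a further step in this class, the reaction energy at B3LYP-D3(BJ)/def2-TZVP is estimated as the one at B3LYP-D3(BJ)/def2-SVP plus 9.2 kcal/mol; 1.0 kcal/mol is the margin, as far as that span reaches from the median; such a margin covers the move from one level to the other and says nothing of the error left at the second. Applied to this step, the rule turns -63.6 kcal/mol into -54.4 kcal/mol (plus 9.2 kcal/mol); at B3LYP-D3(BJ)/def2-TZVP the calculation gives -53.9 kcal/mol; the difference, 0.5 kcal/mol, is inside the margin; if the 9.2 kcal/mol is left out, the gap comes to 9.7 kcal/mol.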